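The forecaster could see the drawn reaction, `C=C/[CH:8]=[N+:7](/C)[CH2-:4].COCC[C:6]#[CH:3]>>C=C[C@@H:8]1[N:7](C)[CH2:4][C:6](CCOC)=[CH:3]1`, along with the level, the medium and the bonds that change. Energies, lengths and charges lay out of its sight. As drawn, from left to right, this step is a 1,3-dipolar cycloaddition of an azomethine ylide to an alkyne. Partner A is `C=C/[CH:8]=[N+:7](\[CH2-:4])C`, which bears C4, N7 and C8, and partner B is `[CH:3]#[C:6]CCOC`, which bears C3 and C6.

Partner A is drawn with a formal positive charge on N7 and a formal negative charge on C4. C4 is a methylene end, N7 carries a methyl group, and C8 carries a vinyl group. In partner B, C3 is the terminal alkyne carbon and C6 bears the methoxyethyl chain. The new bonds are C8-C3 and C4-C6. C8-N7 drops to a single bond, and the triple bond between C3 and C6 becomes a double bond. The product, `C=C[C@H:8]1[CH:3]=[C:6](CCOC)[CH2:4][N:7]1C`, has a ring of five atoms, made up of N7, C4, C6, C3 and C8, and it carries no formal charge.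

The forecaster reasoned that a bare methylene at C4 and a lone vinyl group at C8 would leave the ylide unstabilized. It expected such a dipole to be electron-rich and high in energy. The forecaster argued that two pi bonds would be traded for two sigma bonds and that the charge separation would be quenched. From this it expected a strongly exothermic step over a low barrier. The forecaster judged C4 to be the more nucleophilic terminus. It reasoned that C6 would bear partial negative character well (probably a mistake, as such charge sits better on the terminal C3), and that C4-C6 would therefore be the shorter forming bond. The forecaster argued that conjugation with the vinyl group and substitution at C8 would slow C8-C3, which would then stay the longer of the two. The forecaster concluded that a strongly downhill step with a low barrier should pass through an early transition state with both new bonds still long.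

The setting, unless another is named: enthalpy, ωB97X-D/def2-TZVP//B3LYP-D3(BJ)/def2-SVP, the gas phase, with a barrier measured from the separated molecules. The frontier orbitals of the separated molecules come first. Partner A offers the HOMO of partner A at -4.2 eV at B3LYP-D3(BJ)/def2-SVP and the LUMO of partner A at -0.9 eV at B3LYP-D3(BJ)/def2-SVP. Partner B offers the HOMO of partner B at -6.8 eV at B3LYP-D3(BJ)/def2-SVP and the LUMO of partner B at 0.9 eV at B3LYP-D3(BJ)/def2-SVP. Of the two possible pairings, the gap from the HOMO of partner A to the LUMO of partner B at B3LYP-D3(BJ)/def2-SVP, 5.1 eV, is smaller than the gap from the HOMO of partner B to the LUMO of partner A at B3LYP-D3(BJ)/def2-SVP, 5.9 eV.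

Next is the climb to the saddle point. The calculation arrives at a 7.0 kcal/mol barrier at ωB97X-D/def2-TZVP//B3LYP-D3(BJ)/def2-SVP in the gas phase, in enthalpy, above the separated molecules. The blind forecast of 12.0 kcal/mol for the barrier in enthalpy above the separated molecules at ωB97X-D/def2-TZVP//B3LYP-D3(BJ)/def2-SVP in the gas phase proved 5.0 kcal/mol too high. Across the whole step it gives a -75.9 kcal/mol reaction energy at ωB97X-D/def2-TZVP//B3LYP-D3(BJ)/def2-SVP in the gas phase, in enthalpy, between the separate, relaxed molecules of the two sides.

The geometry of the saddle point comes next. The optimised structure has a C8-C3 distance of 2.50 Å at the transition state. The forecast of 2.40 Å for C8-C3 proved 0.10 Å too short, which counts as a hit. The second new bond appears with a C4-C6 distance of 2.36 Å. The forecast of 2.20 Å for C4-C6 proved 0.16 Å too short. For comparison, the finished ring has a C8-C3 distance of 1.51 Å at the product end of the path and a C4-C6 distance of 1.51 Å.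

The saddle point carries a single imaginary frequency of 333i cm-1, and the path has a single stage. C8-C3 makes up 39% of the stretching of the two forming bonds in the imaginary mode, and C4-C6 makes up 61% of the stretching of the two forming bonds in the imaginary mode.

What remains is the electron distribution and the bonding at this point. Charges are IAO charges and bond orders are Wiberg bond orders in the IAO basis, at B3LYP-D3(BJ)/def2-SVP. Between the molecules, partner A has given up 0.12 e of charge at the transition state, and partner B has taken up 0.12 e of charge at the transition state. Partner A starts with C4 with a charge of -0.35 e at the reactant end of the path and C8 with a charge of -0.18 e. Its two termini then reach C4 with a charge of -0.28 e at the transition state and C8 with a charge of -0.12 e. On partner B the starting values are C3 with a charge of -0.24 e at the reactant end of the path and C6 with a charge of -0.04 e. The alkyne carbons then reach C3 with a charge of -0.28 e at the transition state and C6 with a charge of -0.07 e. Among the bonds already present, the saddle point shows a bond order of 1.28 for C8-N7, a bond order of 1.33 for N7-C4 and a bond order of 2.59 for C3-C6. The new bonds stand at a bond order of 0.20 for C8-C3 and a bond order of 0.25 for C4-C6. C8-C3 has covered 19% of the way to its product bond order, and C4-C6 has covered 24% of the way to its product bond order. On average the two forming bonds stand at 22% of their change in bond order. The blind forecast that the transition state would be early holds: this is an early transition state.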